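Take the step as drawn: `C[C:3](=[CH2:10])/[CH:9]=[CH:8]\[CH:6]=[CH:2]/[CH2:5]C(F)(F)F>>C/[C:3]([CH3:10])=[CH:9]/[CH:8]=[CH:6]\[CH:2]=[CH:5]\C(F)(F)F`. C5 carries the trifluoromethyl group and H5. C10 is the methylene end on C3, and C3 also bears a methyl group. The chain C9, C8, C6, C2 links C3 to C5. What has to change? H5-C10 forms and H5-C5 breaks. C5-C2, C6-C8 and C9-C3 rise to double bonds, and C2-C6, C8-C9 and C3-C10 drop to single bonds.

As drawn, from left to right, this step is a [1,7]-sigmatropic hydrogen shift.

How high should the climb be? The forecaster pictured one concerted shift of H5 along a helical chain. It expected the cost to lie in a partly broken carbon-hydrogen bond that the forming one would repay only in part. Coiling the chain should add to that cost. The trifluoromethyl group on C5 should make the departing hydrogen more acidic and lower the barrier somewhat. The methyl group on C3 should add some hindrance at C10.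

And the balance of the two sides? The forecaster reasoned that a more substituted alkene and the extended conjugation would favour the product, though it was mistaken to think the conjugation is extended, as both sides are conjugated trienes of the same length. It judged that the trifluoromethyl group on an alkene carbon would offset part of that gain. The forecaster expected a downhill step.

A barrier means nothing until its terms are fixed. Barriers are counted from the reactant at its lowest located minimum; unless something else is named they are given in electronic energy, in the gas phase, at ωB97M-V/def2-TZVP//B3LYP-D3(BJ)/def2-SVP. The height of the saddle point then stands as a barrier in electronic energy above the reactant at its lowest located minimum at ωB97M-V/def2-TZVP//B3LYP-D3(BJ)/def2-SVP in the gas phase that comes to 25.9 kcal/mol. The blind forecast of 24.0 kcal/mol for the barrier in electronic energy above the reactant at its lowest located minimum at ωB97M-V/def2-TZVP//B3LYP-D3(BJ)/def2-SVP in the gas phase was 1.9 kcal/mol too low, which counts as a hit.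

Is a bare electronic energy the right quantity to quote? Zero-point energy brings a barrier in electronic energy with zero-point energy above the reactant at its lowest located minimum at ωB97M-V/def2-TZVP//B3LYP-D3(BJ)/def2-SVP in the gas phase that comes to 22.4 kcal/mol. For enthalpy the calculation has a barrier in enthalpy above the reactant at its lowest located minimum at ωB97M-V/def2-TZVP//B3LYP-D3(BJ)/def2-SVP in the gas phase that comes to 22.0 kcal/mol. The sceptic then asks for free energy, and the harmonic treatment brings a barrier in free energy (harmonic, 1 atm) above the reactant at its lowest located minimum at ωB97M-V/def2-TZVP//B3LYP-D3(BJ)/def2-SVP in the gas phase that comes to 23.6 kcal/mol. What of the low modes? Treated after Grimme, they bring a barrier in free energy (low modes after Grimme, 1 atm) above the reactant at its lowest located minimum at ωB97M-V/def2-TZVP//B3LYP-D3(BJ)/def2-SVP in the gas phase that comes to 23.0 kcal/mol.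

One more choice remains open. The standard state of a free energy is the pressure or concentration at which every species is taken to stand, and for a dissolved species that is a fixed concentration. The molar standard state brings a barrier in free energy (harmonic, 1 M) above the reactant at its lowest located minimum at ωB97M-V/def2-TZVP//B3LYP-D3(BJ)/def2-SVP in the gas phase that comes to 23.6 kcal/mol, and beside it a barrier in free energy (low modes after Grimme, 1 M) above the reactant at its lowest located minimum at ωB97M-V/def2-TZVP//B3LYP-D3(BJ)/def2-SVP in the gas phase that comes to 23.0 kcal/mol.

From where is the climb counted? The minimum at the reactant end of the path is a starting point of its own, and from there the calculation has a barrier in electronic energy above the minimum at the reactant end of the path at ωB97M-V/def2-TZVP//B3LYP-D3(BJ)/def2-SVP in the gas phase that comes to 24.6 kcal/mol.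

Where does the step lead? The path ends with a reaction energy of -0.1 kcal/mol in electronic energy between the minima at the two ends of the path at ωB97M-V/def2-TZVP//B3LYP-D3(BJ)/def2-SVP in the gas phase. The same two minima show a reaction energy of -2.1 kcal/mol in electronic energy between the minima at the two ends of the path at B3LYP-D3(BJ)/def2-SVP in the gas phase. The relaxed molecules show a reaction energy of -3.6 kcal/mol in electronic energy between the separate, relaxed molecules of the two sides at ωB97M-V/def2-TZVP//B3LYP-D3(BJ)/def2-SVP in the gas phase. The blind forecast of -5.0 kcal/mol for the reaction energy in electronic energy between the separate, relaxed molecules of the two sides at ωB97M-V/def2-TZVP//B3LYP-D3(BJ)/def2-SVP in the gas phase was 1.4 kcal/mol too low, which counts as a hit.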